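Which bonds have to be made and which broken, and between which labelled atoms, in `[CH:7]#[N+:3][CH2-:2].CO/[CH:8]=[CH:5]/C#N>>CO[C@H:8]1[CH2:2][N:3]=[CH:7][C@@H:5]1C#N`? As drawn, from left to right, this step is a 1,3-dipolar cycloaddition of a nitrile ylide to an alkene.

C7-C5 and C2-C8 are the two new bonds on the product side. No bonded pair of atoms on the left is parted on the right: C5-C8 drops to a single bond, and the carbon-nitrogen triple bond of the ylide appears as a carbon-nitrogen double bond in the product.

What are the molecules on each side? On the left stands the ylide `[CH:7]#[N+:3][CH2-:2]`, in which N3 carries a formal positive charge, C2 is a methylene end with a formal negative charge, and C7 bears one hydrogen. Beside it stands the alkene `CO/[CH:8]=[CH:5]/C#N`, with one hydrogen on each of C8 and C5. On the right stands the single molecule `CO[C@H:8]1[CH2:2][N:3]=[CH:7][C@@H:5]1C#N`, free of formal charges, whose ring has five atoms: C2, N3, C7, C5 and C8.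

What else sits at the reacting atoms? C8 carries the methoxy group and C5 the cyano group, and both carbons are stereocentres on the product side.

Electronic energies in the gas phase are used throughout; reaction energies are differences between the separate, relaxed molecules of the two sides; one set of geometries, optimised at B3LYP-D3(BJ)/def2-SVP, serves both levels. For this step the calculation gives a reaction energy of -54.1 kcal/mol at B3LYP/def2-SVP and of -59.9 kcal/mol at B3LYP-D3(BJ)/def2-SVP; that is a shift of -5.8 kcal/mol. Within the class, over 262 counted steps, the shift has its median at -7.4 kcal/mol; -9.0 kcal/mol to -6.1 kcal/mol holds eight of ten; among those counted, this step lies over that span. For a further step in this class, take 7.4 kcal/mol off the value at B3LYP/def2-SVP, and the result estimates its reaction energy at B3LYP-D3(BJ)/def2-SVP, usually to within 1.6 kcal/mol, as far as that span reaches from the median; the margin tells how well the one level can stand in for the other in this class, not how accurate either is. For this step the rule yields -54.1 kcal/mol less 7.4 kcal/mol, that is -61.5 kcal/mol, against -59.9 kcal/mol at B3LYP-D3(BJ)/def2-SVP, 1.6 kcal/mol away, inside the margin; since the margin is the span's longer side, a step beyond the end nearer the median can still lie inside it.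

How often such an estimate holds was counted on some computed cases of the class; for further cases it may hold less often.

With the geometries unchanged, a better level, ωB97M-V/def2-TZVP, gives this step a reaction energy of -68.0 kcal/mol.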